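The forecaster saw the structures and the bonds that change. It saw no number of the calculation. So I start where it started, with the drawing: `CC(=O)[N-:7]/[N+:3](C)=[N:8]/C.COC[CH:2]=[CH2:6]>>COC[C@H:2]1[N:8](C)[N:3](C)[N:7](C(C)=O)[CH2:6]1`.

As drawn, from left to right, this step is a 1,3-dipolar cycloaddition of an azimine to an alkene.

Next, who is who: partner A is `C/[N:8]=[N+:3](\C)[N-:7]C(C)=O`, which bears N3, N7 and N8, and partner B is `[CH2:6]=[CH:2]COC`, which bears C2 and C6. N7 carries the acetyl group. N8 carries a methyl group, and the middle atom N3 carries another. C2 carries the methoxymethyl group, and C6 is the terminal carbon. Two new bonds form: N8-C2 and N7-C6. The product is a five-membered ring.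

Now the forecaster's reasoning. The forecaster reasoned that the acetyl group on N7 would make it the more anion-like end of the dipole. It reasoned that N7 would attack the unsubstituted terminal carbon C6. The forecaster thought that C6 would carry the larger orbital coefficient of the alkene. N8 should have the harder task at the substituted carbon C2. The forecaster expected N7-C6 to be clearly more advanced than N8-C2 at the transition state. It guessed a definite length for each of the two. The forecaster judged the dipole electron-rich and the alkene unactivated, so the frontier orbitals should match only moderately. The forecaster expected the bending of the dipole to cost energy as well, and it inferred a figure for the barrier from these two points. The forecaster reasoned that both forming bonds would still be beyond their final lengths at the transition state, and it concluded that the transition state would be central.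

I take the climb now. Energies are given in enthalpy at B3LYP-D3(BJ)/def2-TZVP//B3LYP-D3(BJ)/def2-SVP in the gas phase, unless something else is named, and a barrier is counted from the complex of the two partners. The calculation gives an 18.1 kcal/mol barrier in enthalpy above the complex of the two partners at B3LYP-D3(BJ)/def2-TZVP//B3LYP-D3(BJ)/def2-SVP in the gas phase. The blind forecast of 17.0 kcal/mol for the barrier in enthalpy above the complex of the two partners at B3LYP-D3(BJ)/def2-TZVP//B3LYP-D3(BJ)/def2-SVP in the gas phase came out 1.1 kcal/mol too low, which counts as a hit.

For the step as a whole, next comes a -18.0 kcal/mol reaction energy in enthalpy between the minima at the two ends of the path at B3LYP-D3(BJ)/def2-TZVP//B3LYP-D3(BJ)/def2-SVP in the gas phase.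

On to the geometry of the saddle point. I take N8-C2 now. The optimised structure has an N8-C2 distance of 2.18 Å at the transition state. The forecast of 2.38 Å for N8-C2 came out 0.20 Å too long.

The other new bond is N7-C6. Here the computed structure has an N7-C6 distance of 2.05 Å. The forecast of 2.12 Å for N7-C6 came out 0.07 Å too long, which counts as a hit.

I set the two side by side. N7-C6 at the transition state, 2.05 Å, is shorter than N8-C2, 2.18 Å. For scale, the path ends with an N8-C2 distance of 1.47 Å at the product end of the path and an N7-C6 distance of 1.46 Å.

Distances are settled, so I move to bonding. The charges are IAO charges and the bond orders are of Wiberg's kind, in the IAO basis, at B3LYP-D3(BJ)/def2-SVP. At the saddle point I read a bond order of 0.38 for N8-C2 at the transition state and a bond order of 0.41 for N7-C6. The two old bonds in the frame are next, with a bond order of 1.33 for N8-N3 and a bond order of 1.46 for C2-C6.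

Then the charge between the partners. Partner A has taken up 0.04 e of charge at the transition state, and partner B has given up 0.04 e of charge at the transition state.

How far has each new bond come? N8-C2 has covered 38% of the way to its product bond order at the transition state, and N7-C6 has covered 42% of the way to its product bond order. N7-C6 and N8-C2 are about equally far along at the transition state. I note a synchronicity of 0.96 at the transition state for the pair. The path runs in one stage. On average the two forming bonds stand at 40% of their change in bond order at the transition state.

One question remains: where on the path does the saddle point stand? The blind forecast that the transition state would be central holds: the transition state is central.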